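Start with what you can read off the drawing, `Br[C:2]#[N+:3][O-:5].c1ccc([C:7](c2ccccc2)=[S:1])cc1>>Br[C:2]1=[N:3][O:5][C:7](c2ccccc2)(c2ccccc2)[S:1]1`: what sits on the reacting atoms? On the left, C2 carries a bromine atom, and C7 carries two phenyl rings. The step drawn here, read from left to right, is a 1,3-dipolar cycloaddition of a nitrile oxide to a thiocarbonyl group. What are the two molecules on the left? The one, `Br[C:2]#[N+:3][O-:5]`, is a short chain: the bromine on C2, a triple bond from C2 to N3, and a single bond from N3 to O5, with a formal positive charge on N3 and a formal negative charge on O5. The other, `c1ccc([C:7](c2ccccc2)=[S:1])cc1`, is thiobenzophenone, where C7 stands between its two phenyl rings and is double-bonded to S1. And on the right? There you have one neutral molecule, `Br[C:2]1=[N:3][O:5][C:7](c2ccccc2)(c2ccccc2)[S:1]1`, built on a ring of five atoms, in the order C2, N3, O5, C7, S1. Which bonds are new? Two bonds form: C2-S1 joins the sulfur of the thiocarbonyl group to the nitrile oxide carbon, and O5-C7 joins the nitrile oxide oxygen to the thiocarbonyl carbon. Which bonds are gone? None breaks as drawn. C2-N3 is drawn triple on the left and double on the right, and S1-C7 drops to a single bond. The formal charges on N3 and O5 are absent from the product. What does each carbon carry on the right? C2 bears the bromine, the double bond to N3 and the bond to S1, while C7 bears O5, S1 and both phenyl rings. A reaction energy is the difference between the separate, relaxed molecules of the two sides; the energies are electronic, in the gas phase; one set of geometries, optimised at B3LYP-D3(BJ)/def2-SVP, serves both levels. For this step the calculation gives a reaction energy of -39.3 kcal/mol at B3LYP-D3(BJ)/def2-SVP and of -37.6 kcal/mol at B3LYP-D3(BJ)/def2-TZVP: the reaction energy shifts by +1.7 kcal/mol. Over 74 counted steps of this class, the median shift is +2.2 kcal/mol, with eight of ten between +1.0 kcal/mol and +3.1 kcal/mol; this step, one of those counted, lies inside that span. With a further step of this class in hand, the reaction energy at B3LYP-D3(BJ)/def2-TZVP is estimated as the one at B3LYP-D3(BJ)/def2-SVP plus 2.2 kcal/mol, allowing 1.2 kcal/mol (how far that span reaches from its median); that margin is on the change of level alone; 1.2 kcal/mol of margin on a median of 2.2 kcal/mol is more than half: what carries to a further step is the direction of the shift more than its size. On this step: -39.3 kcal/mol plus 2.2 kcal/mol gives -37.1 kcal/mol; at B3LYP-D3(BJ)/def2-TZVP the calculation gives -37.6 kcal/mol; the difference, 0.5 kcal/mol, is inside the margin; without the median shift the two values lie 1.7 kcal/mol apart. This step's reaction energy is better taken from ωB97M-V/def2-TZVP, which on the same geometries gives -49.0 kcal/mol.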